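Draw the two azides side by side: `C[Si](C)(C)[N:6]=[N+:5]=[N-:2]` carries a trimethylsilyl group on N6, and `N#CCN=[N+]=[N-]` carries a cyanomethyl group on that same nitrogen. The alkyne partner, `C#CCCOC`, is identical in both reactions. The trimethylsilyl reaction is drawn as `C[Si](C)(C)[N:6]=[N+:5]=[N-:2].COCC[C:1]#[CH:3]>>COCC[c:1]1[n:2][n:5][n:6]([Si](C)(C)C)[cH:3]1`, and the cyanomethyl reaction as `N#CC[N:6]=[N+:5]=[N-:2].COCC[C:1]#[CH:3]>>COCC[c:1]1[n:2][n:5][n:6](CC#N)[cH:3]1`. Two bonds form, N6-C3 and N2-C1, and the product has a five-membered ring. The one difference is the group on N6, so the change sits directly on an atom that gains a bond.

The forecaster reasoned that the cyanomethyl group would pull electron density out of the azide. It reasoned that N2 would then be a better electrophile toward C1. The forecaster argued that the trimethylsilyl group would donate into N6 and make N2 a poorer electrophile. Bending that azide toward the ring should cost a little more, and the silyl group would also stand in the way of the new bond to C3. The forecaster concluded that the cyanomethyl member would have the lower barrier, and it guessed a size for the gap.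

The setting, unless another is named: electronic energy, ωB97M-V/def2-TZVP//B3LYP-D3(BJ)/def2-SVP, the gas phase, with a barrier measured from the separated molecules. On the ordering of the two members, the blind forecast that the cyanomethyl member would have the lower barrier holds: the barrier in electronic energy above the separated molecules at ωB97M-V/def2-TZVP//B3LYP-D3(BJ)/def2-SVP in the gas phase for the trimethylsilyl member, 24.5 kcal/mol, is higher than that for the cyanomethyl member, 20.2 kcal/mol. In the calculation, the barrier in electronic energy above the separated molecules at ωB97M-V/def2-TZVP//B3LYP-D3(BJ)/def2-SVP in the gas phase of the trimethylsilyl member lies 4.3 kcal/mol above that of the cyanomethyl member. The blind forecast of 2.0 kcal/mol for the gap by which the cyanomethyl member would lie below the other, both barriers taken in electronic energy above the separated molecules at ωB97M-V/def2-TZVP//B3LYP-D3(BJ)/def2-SVP in the gas phase, came out 2.3 kcal/mol too small.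

Now to the two transition states. Bond orders are Wiberg bond orders in the IAO basis, at B3LYP-D3(BJ)/def2-SVP. The group stands on N6. The bond to ask about next is N6-C3, with its partner N2-C1 beside it. At the transition state of the trimethylsilyl member, N6-C3 and N2-C1 are about equally far along. For the other azide, at the transition state of the cyanomethyl member, N6-C3 and N2-C1 are about equally far along. Setting the two members next to each other, the two members are about the same in the mean share of their change in bond order that the two forming bonds have made, the share of its change in bond order that N6-C3 has made, the share of its change in bond order that N2-C1 has made and the synchronicity, all at the transition state. On the position along the path, the transition state is early in both members.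

Each product keeps its group on N6, now a ring nitrogen. For where the two reactions end, the reaction energy in electronic energy between the separate, relaxed molecules of the two sides at ωB97M-V/def2-TZVP//B3LYP-D3(BJ)/def2-SVP in the gas phase for the cyanomethyl member, -75.0 kcal/mol, is lower than that for the trimethylsilyl member, -66.2 kcal/mol. To set beside the first pair of barriers, the barrier in electronic energy above the separated molecules at B3LYP-D3(BJ)/def2-SVP in the gas phase for the trimethylsilyl member, 18.7 kcal/mol, is higher than that for the cyanomethyl member, 13.8 kcal/mol.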